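How high is the barrier for this reaction, and how long are the two forming bonds at the saddle point: `c1cc(OCCCOc2cccc3ccccc23)c2c(c1)[C@@H](NC[C:5]#[CH:3])CC2.COc1ccc([N:9]=[N+:7]=[N-:8])cc1>>COc1ccc(-[n:9]2[c:5](CN[C@H]3CCc4c(OCCCOc5cccc6ccccc56)cccc43)[cH:3][n:8][n:7]2)cc1`?

The forecaster thought that neither partner would be strongly activated. The forecaster saw the structures, the bonds that change, the method and the questions, and no number. Let us go through the drawing in the same way. In the substrate, C5 carries the aminomethyl arm and C3 is the terminal alkyne carbon with its hydrogen. In the anisyl azide, N9 carries the ring, N7 is the central nitrogen and N8 is the far end. Two bonds form, C3-N8 and C5-N9.

Take the barrier next. The forecaster reasoned that the saturated aminomethyl group on the alkyne would offer only a mild inductive pull and no conjugation. The para methoxy group on the azide was expected to raise its highest occupied orbital slightly and do little for the barrier. The forecaster argued that the main cost would be bending the azide and the alkyne out of linearity. The forecaster also thought that the flexible substrate could stack its naphthyl ether and indane ring on the anisyl ring. Some of that contact should be lost at the transition state, which would add a little to the barrier.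

Then the two forming bonds. The forecaster reasoned that N8 and C3 were both open terminal atoms, so C3-N8 should be the shorter forming bond at the saddle point. The forecaster reasoned that C5-N9 would join two substituted atoms, with the aryl and aminomethyl groups next to each other. It reasoned that N9 would also be the less readily bonded end of the azide, so C5-N9 should be the longer one.

Now to the calculation.

This is a cycloaddition of an azide to a terminal alkyne that gives the 1,5-triazole.

Behind both energies and geometries stands OrbMol v2, a neural network potential. The potential was fitted to ωB97M-V/def2-TZVPD. Geometries and energies both carry a correction from a small network trained on like steps at the potential's target DFT level.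

Throughout, counting starts at the complex of the two partners, with gas-phase electronic energy.

So how high does the barrier lie? The calculation arrives at a barrier of 23.7 kcal/mol. The blind forecast of 22.5 kcal/mol for the barrier lies 1.2 kcal/mol under the calculated value. The overall energy change of the step is a -68.9 kcal/mol reaction energy from one end of the path to the other. Just one starting conformer and arrangement of the partners was followed.

Let us look inside the transition state. GFN2-xTB provided charges and Wiberg bond orders. The new bonds show a C3-N8 bond order of 0.28 in the transition structure and a C5-N9 bond order of 0.22. The bonds within the two partners stand at a C3-C5 bond order of 2.59, an N9-N7 bond order of 1.46 and an N7-N8 bond order of 2.05. The substrate has given up electron density at the saddle point, and the anisyl azide has taken up electron density at the saddle point.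

For scale, the product has C3-N8 of length 1.36 Å at the path's end and a C5-N9 distance of 1.36 Å at the product end of the path.

Now the distances themselves. The computed saddle point shows a C3-N8 distance of 2.11 Å. The guess of 2.00 Å for C3-N8 is 0.11 Å shorter than the calculated value. The other new bond stands at a C5-N9 distance of 2.18 Å at the saddle point. The guess of 2.25 Å for C5-N9 is 0.07 Å longer than the calculated value.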